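Begin with what the drawing shows. In `N#C[C:3]([CH:6]=[CH2:5])=[CH2:7]` a cyano group sits on C3, the inner carbon that carries the methylene C7 and is joined to C6, whose outer neighbour is the methylene C5. In `O=C(C(F)(F)F)[CH:8]=[CH2:4]` the carbon C8 carries a carbonyl group with a trifluoromethyl group on its other side, and C4 is an unsubstituted methylene end. The product `N#C[C:3]1=[CH:6][CH2:5][CH2:4][C@H:8](C(=O)C(F)(F)F)[CH2:7]1` is a six-membered carbocycle. To reach it, C5-C4 forms and C7-C8 forms. C5-C6, C3-C7 and C4-C8 each drop to a single bond, while C6-C3 rises to a double bond. At the saddle point the reacting atoms form a ring of six atoms, in the exo arrangement, with the four-carbon partner s-cis.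

What has to be known before any energy can be trusted? Which level gave it, in which medium, which kind of energy it is, and from where it is counted. For everything below, the level is B3LYP-D3(BJ)/def2-SVP in the gas phase and the energies are given in electronic energy, unless something else is named; a barrier is counted from the separated molecules. The saddle point and the minima on both sides were optimised at that level; each other level is a single point on those structures.

How high is the barrier at the geometry's own level, and what does each other level make of it? How far does each one stand from the starting value, and in which direction? As for the first question, the barrier in electronic energy above the separated molecules in the gas phase, always with the saddle point and the minima on both sides as optimised at B3LYP-D3(BJ)/def2-SVP, comes to 7.4 kcal/mol at B3LYP-D3(BJ)/def2-SVP, 11.4 kcal/mol at B3LYP-D3(BJ)/def2-TZVP, 12.4 kcal/mol at M06-2X/6-311+G(d,p), 15.2 kcal/mol at ωB97M-V/def2-TZVP, 13.9 kcal/mol at ωB97X-D/6-311+G(d,p) and 12.0 kcal/mol at ωB97X-D/def2-SVP.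

What does the reaction release? At the geometry's own level the answer is a reaction energy in electronic energy between the separate, relaxed molecules of the two sides at B3LYP-D3(BJ)/def2-SVP in the gas phase that comes to -48.0 kcal/mol. The same hybrid with the triple-zeta basis gives a reaction energy in electronic energy between the separate, relaxed molecules of the two sides at B3LYP-D3(BJ)/def2-TZVP//B3LYP-D3(BJ)/def2-SVP in the gas phase that comes to -40.2 kcal/mol. Next comes a reaction energy in electronic energy between the separate, relaxed molecules of the two sides at M06-2X/6-311+G(d,p)//B3LYP-D3(BJ)/def2-SVP in the gas phase that comes to -48.4 kcal/mol. Then there is a reaction energy in electronic energy between the separate, relaxed molecules of the two sides at ωB97M-V/def2-TZVP//B3LYP-D3(BJ)/def2-SVP in the gas phase that comes to -48.0 kcal/mol. The two remaining levels yield a reaction energy in electronic energy between the separate, relaxed molecules of the two sides at ωB97X-D/6-311+G(d,p)//B3LYP-D3(BJ)/def2-SVP in the gas phase that comes to -49.9 kcal/mol and a reaction energy in electronic energy between the separate, relaxed molecules of the two sides at ωB97X-D/def2-SVP//B3LYP-D3(BJ)/def2-SVP in the gas phase that comes to -55.5 kcal/mol.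

Now the distances from the starting value, in the same order. Set against B3LYP-D3(BJ)/def2-SVP, B3LYP-D3(BJ)/def2-TZVP//B3LYP-D3(BJ)/def2-SVP raises the barrier, counted from the separated molecules, by 3.9 kcal/mol, both in electronic energy in the gas phase. Set against B3LYP-D3(BJ)/def2-SVP, M06-2X/6-311+G(d,p)//B3LYP-D3(BJ)/def2-SVP raises the barrier, counted from the separated molecules, by 4.9 kcal/mol, both in electronic energy in the gas phase. Set against B3LYP-D3(BJ)/def2-SVP, ωB97M-V/def2-TZVP//B3LYP-D3(BJ)/def2-SVP raises the barrier, counted from the separated molecules, by 7.7 kcal/mol, both in electronic energy in the gas phase. Set against B3LYP-D3(BJ)/def2-SVP, ωB97X-D/6-311+G(d,p)//B3LYP-D3(BJ)/def2-SVP raises the barrier, counted from the separated molecules, by 6.5 kcal/mol, both in electronic energy in the gas phase. Finally, set against B3LYP-D3(BJ)/def2-SVP, ωB97X-D/def2-SVP//B3LYP-D3(BJ)/def2-SVP raises the barrier, counted from the separated molecules, by 4.6 kcal/mol, both in electronic energy in the gas phase.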